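`N#C[C@@H:6]([CH3:4])[CH2:7][CH2:1]O`

A cyano group and a hydrogen sit on C6, which also carries the methyl carbon C4 and the methylene carbon C7. A hydroxyl group sits on C1, next to C7. The reaction as drawn is `N#C[C@@H:6]([CH3:4])[CH2:7][CH2:1]O>>N#C[CH:6]=[CH2:4].O[CH:1]=[CH2:7].[H][H]`. A class means here the same pattern of bonds that form, break or change their order, between the same elements; its members are steps of two public data sets, computed anew.

What is the starting molecule? It is `[CH3:4][C@H:6](C#N)[CH2:7][CH2:1]O`, an open-chain nitrile with a stereocentre at C6. From C6 the chain runs through C7 to C1, and the hydroxyl group ends it. The methyl carbon C4 branches off at C6.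

Which hydrogens take part? There are two. H4 is one of the three hydrogens on the methyl carbon C4. H1 is one of the two hydrogens on C1, the carbon that bears the hydroxyl group. The other hydrogens on these carbons stay where they are.

Which bonds break? Three do: C4-H4, C1-H1 and C6-C7. C6-C7 is the only carbon-carbon bond that breaks. It lies in the middle of the four labelled carbons, and its loss cuts the molecule into two carbon fragments.

Which atoms make up the ring at the saddle point? The reacting atoms form a ring of six atoms there: H4, C4, C6, C7, C1 and H1.

What is new in the products? H4-H1 forms, and the two hydrogens leave as dihydrogen, `[H][H]`. C4-C6 rises to a double bond. This gives acrylonitrile, `[CH2:4]=[CH:6]C#N`, with the cyano group and one hydrogen on C6 and two hydrogens on C4. C7-C1 rises to a double bond. This gives the enol `[CH2:7]=[CH:1]O`, with the hydroxyl group and one hydrogen on C1 and two hydrogens on C7.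

Geometries from B3LYP-D3(BJ)/def2-SVP; on them electronic energies in the gas phase, barriers from the minimum at the reactant end of the path. From M06-2X/def2-TZVP to ωB97M-V/def2-TZVP this step's barrier goes from 95.6 kcal/mol to 96.7 kcal/mol: by +1.1 kcal/mol. Among the 35 steps of its class computed alike the median move is +1.0 kcal/mol; between -0.7 kcal/mol and +2.0 kcal/mol lie eight of ten: this step lies inside that span. For a next step of this class computed alike: add the class's median to the barrier at M06-2X/def2-TZVP and allow for 1.7 kcal/mol: in eight of ten or more of these steps the sum lay that near the barrier at ωB97M-V/def2-TZVP. On this step itself 95.6 kcal/mol with the median added gives 96.6 kcal/mol, 0.1 kcal/mol from the 96.7 kcal/mol at ωB97M-V/def2-TZVP: within that allowance; with nothing added the two barriers lie 1.1 kcal/mol apart; this step is one of the 35 steps counted.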